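Student: What happens, bond by bond, when this nitrile sulfide meets this alkene?

Tutor: Let us read the drawing slowly and take the atoms one at a time: `c1ccc([C:1]#[N+:4][S-:7])cc1.C1CC1[CH:9]=[CH2:3]>>c1ccc([C:1]2=[N:4][S:7][C@@H:9](C3CC3)[CH2:3]2)cc1`. In the nitrile sulfide, a phenyl ring sits on C1, C1 is triple-bonded to N4, and N4 carries S7. The formal charges are plus on N4 and minus on S7. The chain of three atoms C1, N4, S7 has a carbon at one tip and a sulfur at the other. In the alkene, a cyclopropyl group sits on C9, and C9 is double-bonded to C3, the methylene end, which bears only hydrogens. Now compare the two sides of the arrow. Two new bonds are drawn: C1-C3 joins the carbon tip to the methylene end, and S7-C9 joins the sulfur tip to the carbon that holds the cyclopropyl group. The phenyl ring stays on C1 and the cyclopropyl group stays on C9. C3-C9 drops to a single bond. C1-N4 is drawn triple on the left of the arrow and double on the right. The drawn product holds a five-membered ring.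

The step drawn here, read from left to right, is a 1,3-dipolar cycloaddition of a nitrile sulfide to an alkene.

Two notes on the numbers, then we walk along the path. Energies are given in electronic energy at B3LYP-D3(BJ)/def2-SVP in the gas phase and a barrier is counted from the complex of the two partners, unless something else is named. The bond orders are of Wiberg's kind, in the IAO basis.

Look at the pair C1 and C3 and at the pair S7 and C9: at 3% of the stretch of the path in which the bonds change, the electronic energy at B3LYP-D3(BJ)/def2-SVP in the gas phase is 8.3 kcal/mol above the complex of the two partners, with C1-C3 at 2.65 Å (bond order 0.06), S7-C9 at 3.11 Å (0.06).

Where does the transition state lie? 32% of the stretch of the path in which the bonds change lies before the transition state. How far have the bond changes come there? Judged by how far the bond changes have come at the transition state, 26% on average (under 40% early, over 60% late), the transition state is early; the per cent of the stretch says where it lies on the way, which is another measure. How high does the path climb? The calculation arrives at a barrier that comes to 12.7 kcal/mol in electronic energy above the complex of the two partners at B3LYP-D3(BJ)/def2-SVP in the gas phase. Beside it stands a barrier that comes to 16.2 kcal/mol in electronic energy above the complex of the two partners at ωB97M-V/def2-TZVP//B3LYP-D3(BJ)/def2-SVP in the gas phase. The path has a single stage.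

Return now to the atoms of the two new bonds, C1 with C3 and S7 with C9: at 100% of the stretch of the path in which the bonds change, the electronic energy at B3LYP-D3(BJ)/def2-SVP in the gas phase is 27.8 kcal/mol below the complex of the two partners, with C1-C3 at 1.54 Å (bond order 0.98), S7-C9 at 2.09 Å (0.85). At 100% of that stretch the path is not yet at its end: the energy there lies 8.4 kcal/mol above the minimum at the product end of the path. The step as a whole carries a -36.2 kcal/mol reaction energy in electronic energy between the minima at the two ends of the path at B3LYP-D3(BJ)/def2-SVP in the gas phase. This step's reaction energy is better taken from ωB97M-V/def2-TZVP, which on the same geometries gives -45.4 kcal/mol.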